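The forecaster could see the drawn structures, the list of changing bonds, the kind of calculation and what was asked; it could see no energy, no length and no bond order. The reaction is `C=[CH:6][O:5][C:3](=O)[NH:4]N>>O=[C:3]=[O:5].C=[CH:6][NH:4]N`. In the reactant `C=[CH:6][O:5][C:3](=O)[NH:4]N` the oxygen O5 links the vinyl carbon C6 to the carbonyl carbon C3, and C3 carries the nitrogen N4, which in turn bears an amino group. The products are `O=[C:3]=[O:5]` and `C=[CH:6][NH:4]N`. Between the two pictures N4-C6 forms, C6-O5 breaks and N4-C3 breaks. The four reacting atoms N4, C3, O5 and C6 make up a ring of four atoms at the transition state.

The forecaster reasoned that a rearrangement through four centres would be electronically unfavourable because the orbitals that must overlap should be poorly aligned. It reasoned that three bonds would change at once with scant compensation. The forecaster judged N4 to be a weak internal nucleophile and C6 an unactivated centre, so that the new N4-C6 contact would give scant help. The forecaster thought that the amino group on N4 would make this nitrogen easier to detach from C3, and that the vinyl group would help the carbon-oxygen bond to break. In the forecaster's view neither effect could remove the cost of the small ring, so the barrier was expected to be that of a thermal migration through four centres. The forecaster argued that the stability of the small product would make the step acceptable in energy, so that the transition state would not need to look like the products. It therefore expected a central transition state, in which N4-C3 would be stretched beyond its value in the reactant and N4-C6 would still be long and only partly formed.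

The saddle point and the energies are the RGD1 data set's: electronic energies at B3LYP-D3/TZVP in the gas phase, each side as the set optimised it, each molecule on its own. The set assigned the saddle point to this reaction with a trained classifier and reports no path followed from it at a DFT level. Bond orders (Wiberg, IAO basis) and IAO charges are ours, at B3LYP-D3(BJ)/def2-SVP on the set's geometries.

The geometry of the four-membered ring comes next. The calculation gives 1.84 Å for N4-C6 and 1.79 Å for C6-O5 and 1.50 Å for N4-C3 at the transition state. The bond orders describe the same picture: the calculation gives N4-C6 with a bond order of 0.52 and C6-O5 with a bond order of 0.50. For the two bonds at the carbonyl carbon it gives N4-C3 with a bond order of 0.83 and C3-O5 with a bond order of 1.30. On the two breaking bonds: the bond order of N4-C3 at the transition state, 0.83, is larger than that of C6-O5, 0.50. Expressed as shares of the change between reactant and product, N4-C6 has made 45% of its change in bond order at the transition state, and C6-O5 has made 50% of its change in bond order. For the third bond, N4-C3 has made 30% of its change in bond order. On the two breaking bonds again: at the transition state, C6-O5 is further along than N4-C3. As an average, the three forming and breaking bonds have made 42% of their change in bond order on average at the transition state. The charges in the ring are, by the calculation, 0.10 e on C6, -0.41 e on O5 and 0.57 e on C3. The nitrogen carries -0.17 e on N4.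

With the geometry in hand, the question of height can be put. The calculation gives a barrier above the reactant that comes to 61.7 kcal/mol. For the balance between the two sides it gives a reaction energy that comes to -3.7 kcal/mol. For the back reaction it gives a reverse barrier of 65.4 kcal/mol above the separate products.

The verdicts can now be taken item by item. On the character of the saddle point: the blind forecast that the transition state would be central holds: the saddle point is central. On the forming bond: the blind forecast of 1.95 Å for N4-C6 at the transition state is 0.11 Å longer than the calculated value and counts as a hit. On the bond between nitrogen and the carbonyl carbon: the forecast of 1.85 Å for N4-C3 is 0.35 Å longer than the calculated value. On the height: the blind forecast of 52.0 kcal/mol for the barrier lies 9.7 kcal/mol under the calculated value.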